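The groups on the reacting atoms can be read straight from the drawing: `[N-:5]=[N+:6]=[O:4].CC(=O)OC[CH:1]=[C:2](C)C>>CC(=O)OC[C@H:1]1[N:5]=[N:6][O:4][C:2]1(C)C`. As drawn, from left to right, this step is a 1,3-dipolar cycloaddition of nitrous oxide to an alkene. In the alkene `CC(=O)OC[CH:1]=[C:2](C)C`, C1 and C2 are joined by a double bond. C1 carries one hydrogen and a methylene group. That methylene group is bonded through oxygen to an acetyl group, and the substituent on C1 is therefore an acetoxymethyl group. C2 carries two methyl groups and no hydrogen. The ester group stands one carbon away from C1, and none of its atoms takes part in the bond changes. The other partner, `[N-:5]=[N+:6]=[O:4]`, is an unbranched chain of three atoms with N6 in the middle. N5 bears a formal negative charge, N6 bears a formal positive charge, and O4 bears no formal charge. Both links to N6 are drawn as double bonds. The two ends of this chain, N5 and O4, are the atoms that meet the alkene. The nitrogen end N5 attaches to C1, the carbon with the hydrogen and the acetoxymethyl group: N5-C1 forms. The oxygen end O4 attaches to C2, the carbon with the two methyl groups: O4-C2 forms. In the same step, C2-C1 drops to a single bond and O4-N6 drops to a single bond. N5-N6 is drawn as a double bond on both sides of the arrow. The product `CC(=O)OC[C@H:1]1[N:5]=[N:6][O:4][C:2]1(C)C` holds a new five-membered ring and carries no formal charges. In it, C1 is drawn as a stereocentre, and O4 and N5 are the ring atoms bonded to carbon.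

Both barriers are electronic energies in the gas phase, counted from the separated molecules, on geometries from B3LYP-D3(BJ)/def2-SVP. This step's barrier reads 23.4 kcal/mol at B3LYP-D3(BJ)/def2-SVP and 27.3 kcal/mol at B3LYP-D3(BJ)/def2-TZVP, a move by +3.9 kcal/mol. That move has a median of +3.5 kcal/mol in its class (75 steps computed alike) and runs from +3.0 kcal/mol to +4.0 kcal/mol in eight of ten: this step lies inside that span. For a next step of this class computed alike: add the class's median to the barrier at B3LYP-D3(BJ)/def2-SVP and allow for 0.5 kcal/mol: in eight of ten or more of these steps the sum lay that near the barrier at B3LYP-D3(BJ)/def2-TZVP. This step's own sum, 26.9 kcal/mol, misses its barrier at B3LYP-D3(BJ)/def2-TZVP by 0.4 kcal/mol: within the allowance; without the median added the miss is 3.9 kcal/mol; this step is itself among the 75 steps counted.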